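A: Start with what is drawn. The reactant `CC[C@@H:8](C)[NH:6][CH:9]=[O:3]` has a formamide unit: N6 carries one hydrogen, the formyl carbon C9 and the stereocentre C8. C8 itself bears a methyl group, an ethyl group and a hydrogen. O3 is double-bonded to C9.

B: And the product `[H]/[N:6]=[CH:9]/[O:3][C@H:8](C)CC` has the same butyl fragment on oxygen. So C8 changes partner.

A: Yes. C8-N6 breaks and C8-O3 forms. In the drawing C9-O3 drops to a single bond and N6-C9 rises to a double bond. The reacting atoms C8, N6, C9 and O3 make a ring of four atoms at the transition state.

B: What would one expect from the structures alone?

A: The forecaster reasoned that C8 could not bond strongly to both ends of the three-atom unit at once. It pictured a cation-like C8 that should be helped somewhat by its methyl and ethyl groups. Without a solvent to support charge separation, the forecaster expected the shift to be costly. Given that cationic character, the forecaster thought that the bond to nitrogen would loosen ahead of the bond to oxygen.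

B: And the position of the top?

A: The forecaster judged the amide to be the more stable arrangement, so it expected an energetically unfavourable step with a late transition state. It also expected one continuous motion of the migrating group, so the path should run in one stage with no intermediate.

B: Then walk the path. Conventions, please.

A: For the energies, unless something else is named, an energy here is an electronic energy at B3LYP-D3(BJ)/def2-SVP in the gas phase, and a barrier is counted from the minimum at the reactant end of the path. For the bonds, bond orders are Wiberg bond orders in the IAO basis and charges are IAO charges.

B: Where do the two contacts of C8 stand on the way up?

A: The calculation gives this answer for C8 and its two partners: at 26% of the stretch of the path in which the bonds change the electronic energy at B3LYP-D3(BJ)/def2-SVP in the gas phase is 53.7 kcal/mol above the minimum at the reactant end of the path, with C8-O3 at 2.43 Å (bond order 0.07), C8-N6 at 2.01 Å (0.65).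

B: Now the top. How high is it?

A: The calculation gives a 68.5 kcal/mol barrier in electronic energy above the minimum at the reactant end of the path at B3LYP-D3(BJ)/def2-SVP in the gas phase. A single-point energy on the same geometry yields a 69.9 kcal/mol barrier in electronic energy above the minimum at the reactant end of the path at ωB97M-V/def2-TZVP//B3LYP-D3(BJ)/def2-SVP in the gas phase.

B: Against the estimate?

A: On the height, the blind forecast of 62.0 kcal/mol for the barrier in electronic energy above the minimum at the reactant end of the path at B3LYP-D3(BJ)/def2-SVP in the gas phase came out 6.5 kcal/mol too low.

B: Where along the bond changes does that top sit?

A: According to the calculation, the transition state lies at 50% of the stretch of the path in which the bonds change. On the position, the blind forecast that the transition state would be late does not hold: judged by how far the bond changes have come, the transition state is central.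

B: Do the two bonds to C8 change at one time?

A: The calculation places the midpoints apart: C8-N6 is half changed at 38% of the stretch of the path in which the bonds change, and C8-O3 is half changed at 60% of that stretch. On the sequence, the blind forecast that C8-N6 would change before C8-O3 along the path holds: along the path C8-O3 lags behind C8-N6.

B: Any pause between them?

A: On the shape of the path, the forecast that the path would run in one stage holds: the path has a single stage.

B: Then look at the product end. Is C8 settled on O3 there?

A: Near the end of the stretch the calculation shows where C8 stands: at 99% of the stretch of the path in which the bonds change the electronic energy at B3LYP-D3(BJ)/def2-SVP in the gas phase is 33.3 kcal/mol above the minimum at the reactant end of the path, with C8-O3 at 1.64 Å (bond order 0.81), C8-N6 at 2.58 Å (0.02).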